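`C=C1N[CH:9]1[OH:6]`

Which of H6-H9, C9-H9, O6-H6 and C9-O6 are made and which are broken in `C=C1N[CH:9]1[OH:6]>>C=C1N[C:9]1=[O:6].[H][H]`, and how far does the barrier move between two kinds of calculation?

Sorted by what happens to the bonds, this step stands with steps that start from one molecule, from two public data sets, recomputed alike, in which likewise a hydrogen-hydrogen bond forms, a carbon-hydrogen bond breaks, a hydrogen-oxygen bond breaks and a carbon-oxygen single bond becomes a double bond. The class takes in which changing bonds share an atom and leaves out all else in a structure; in size the members go up to 9 non-hydrogen atoms.

Look at the reactant. It is a three-membered ring of two carbons and one nitrogen, and the nitrogen bears a hydrogen. The ring carbon that is not C9 carries an exocyclic double bond to a methylene end. C9 is the other ring carbon, and it has four single bonds: to the ring nitrogen, to the neighbouring ring carbon, to H9 and to O6. O6 is a hydroxyl oxygen, bonded to C9 and H6. H9 and H6 stand on neighbouring atoms.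

Now the changes. C9-H9 breaks and O6-H6 breaks. H6-H9 forms, and this new bond makes up the second product, a molecule of dihydrogen. C9-O6 rises to a double bond. What is new in the ring product is a carbonyl group: C9 now bears O6 as its carbonyl oxygen and has no hydrogen. At the saddle point the reacting atoms C9, O6, H6 and H9 form a ring of four atoms.

Gas phase, electronic energies, barriers from the minimum at the reactant end of the path; the geometries come from B3LYP-D3(BJ)/def2-SVP. Between B3LYP/def2-SVP and B3LYP-D3(BJ)/def2-SVP this step's barrier moves by -0.3 kcal/mol: from 87.2 kcal/mol to 86.9 kcal/mol. Over 106 steps of the class, computed alike, that change has a median of -0.5 kcal/mol; its middle eight tenths run from -1.0 kcal/mol to -0.3 kcal/mol: this step lies at the upper edge of that span. The class's median move is small, -0.5 kcal/mol, so it is the allowance that counts; what carries over to a next step computed alike is the barrier at B3LYP/def2-SVP plus the class's median, with an allowance of 0.5 kcal/mol, as an estimate of the barrier at B3LYP-D3(BJ)/def2-SVP: of the steps counted, eight of ten or more bear that out. If nothing is added, this step's barrier at B3LYP/def2-SVP is 0.3 kcal/mol off the one at B3LYP-D3(BJ)/def2-SVP; adding the median gives 86.7 kcal/mol and leaves 0.2 kcal/mol: within the allowance. The 106 steps counted include this step.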